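Notes for later, one azide step. Start at the reactant end of the path, with every bond still as drawn on the left-hand side: `C1CCC(/[CH:3]=[CH:2]/[CH2:9][N:6]=[N+:7]=[N-:4])C1>>C1CCC([C@@H:3]([N:4]=[N+:7]=[N-:6])[CH:2]=[CH2:9])C1`. The step drawn here, read from left to right, is a [3,3]-sigmatropic shift of an allylic azide (Winstein rearrangement).

Left side first. C9 is a methylene carbon that carries the azide through N6. The nitrogen chain runs N6, N7, N4, with N7 formally positive and N4 formally negative. C9 is joined to C2, and C2 is double-bonded to C3. C3 carries a saturated carbon ring. That ring has five members, and the drawing leaves it untouched on both sides.

Now the right side. N4, the old chain end, is bonded to C3, and N6 has become the chain end, formally negative, with N7 still in the middle. C3 now holds the ring, the azide, C2 and one hydrogen, and it is drawn with a defined configuration. C2 is double-bonded to C9, a terminal methylene. C3 keeps one hydrogen and C9 keeps two, so no hydrogen moves. Both sides hold the same atoms, so this is an isomerisation.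

What has to change: N4-C3 forms. N6-C9 breaks. C2-C3 drops to a single bond. C9-C2 rises to a double bond. N4-N7 and N7-N6 are drawn double on both sides. The changes sit at opposite ends of the carbon unit C9, C2, C3 and of the nitrogen unit N6, N7, N4.

Conventions for the numbers. Energies are given in electronic energy at B3LYP-D3(BJ)/def2-SVP in the gas phase, unless something else is named, and a barrier is counted from the minimum at the reactant end of the path. Also, by bond order is meant the Wiberg bond order in the IAO basis.

Near the start of the stretch, how far is N4 from C3, and how long is N6-C9? 3% into the stretch of the path in which the bonds change, the electronic energy at B3LYP-D3(BJ)/def2-SVP in the gas phase stands at 9.1 kcal/mol above the minimum at the reactant end of the path; N4-C3 is 2.65 Å long (bond order 0.04), N6-C9 is 1.54 Å long (0.87). Along the path the bonds change in one stage.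

Where does the transition state lie? The transition state lies at 51% of the stretch of the path in which the bonds change. And by bond order, how far have N4-C3 and N6-C9 changed there? The two forming and breaking bonds have made 50% of their change in bond order at the transition state, on average: by that measure (under 40% early, over 60% late) it is central; where it lies on the way, in per cent of the stretch, is another measure. How high does that point stand? The step has a barrier of 23.5 kcal/mol in electronic energy above the minimum at the reactant end of the path at B3LYP-D3(BJ)/def2-SVP in the gas phase. Next to it stands a barrier of 26.2 kcal/mol in electronic energy above the minimum at the reactant end of the path at ωB97M-V/def2-TZVP//B3LYP-D3(BJ)/def2-SVP in the gas phase.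

Look again at N4-C3 and N6-C9: 51% into the stretch of the path in which the bonds change, the electronic energy at B3LYP-D3(BJ)/def2-SVP in the gas phase stands at 23.5 kcal/mol above the minimum at the reactant end of the path; N4-C3 is 2.13 Å long (bond order 0.34), N6-C9 is 2.13 Å long (0.34).

The point at 51% of that stretch is not the path's end: its energy stands 23.4 kcal/mol above the minimum at the product end of the path. The step carries a reaction energy in electronic energy between the minima at the two ends of the path at B3LYP-D3(BJ)/def2-SVP in the gas phase that comes to 0.1 kcal/mol.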